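At the reactant end of the path stands a single molecule, and the whole step is drawn here: `COC(=O)C[N+:6](=[CH2:3])[B-:8](F)(F)[CH2:5]/[CH:1]=[CH:4]/C>>COC(=O)C[N:6]([CH2:3][C@@H:4](C)[CH:1]=[CH2:5])[B:8](F)F`.

Read the left side atom by atom. Boron B8 carries two fluorines, the nitrogen N6 and the methylene carbon C5, and it bears the negative formal charge. N6 bears the positive formal charge; it is double-bonded to the methylene carbon C3 and also holds a methylene that leads to the methyl ester group. From C5 the chain runs on to C1, which is double-bonded to C4, and C4 carries a methyl group.

As drawn, from left to right, this step is a transfer of the allyl group from boron to the imine carbon within the adduct of an allylborane with an imine, over a ring of six, giving an aminoborane.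

Setting the right side against the left, C4-C3 forms and C5-B8 breaks. C4-C1 drops to a single bond, C1-C5 rises to a double bond, and N6-C3 drops to a single bond. C4 gains a new carbon neighbour, keeps its methyl group and becomes a stereocentre. Boron ends with three bonds, to the two fluorines and to N6, with neither B8 nor N6 drawn with a formal charge.

Energies and bond orders come next, and their terms need fixing. Energies are given in electronic energy at B3LYP-D3(BJ)/def2-SVP in the gas phase and a barrier is counted from the minimum at the reactant end of the path, unless something else is named. By bond order is meant the Wiberg bond order in the IAO basis, by charge the IAO charge.

The atoms to watch are the four of the two drawn changes. How far apart do C4 and C3 stand near the opening of the stretch in which the bonds change, and what order has C5-B8 there? At 2% of the stretch of the path in which the bonds change, the electronic energy at B3LYP-D3(BJ)/def2-SVP in the gas phase is 1.0 kcal/mol above the minimum at the reactant end of the path, with C4-C3 at 2.65 Å (bond order 0.11), C5-B8 at 1.67 Å (0.80).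

Where does the transition state lie? The transition state lies at 42% of the stretch of the path in which the bonds change. At the saddle point the reacting atoms C3, C4, C1, C5, B8 and N6 form a ring of six, in the chair shape.

How high is that saddle point? The climb comes out as a 4.4 kcal/mol barrier in electronic energy above the minimum at the reactant end of the path at B3LYP-D3(BJ)/def2-SVP in the gas phase. Beside it stands a 6.8 kcal/mol barrier in electronic energy above the minimum at the reactant end of the path at ωB97M-V/def2-TZVP//B3LYP-D3(BJ)/def2-SVP in the gas phase.

Is the transition state early or late? Early or late is judged here by the bond orders: on average the two forming and breaking bonds have come 35% of their way at the transition state (early under 40%, late over 60%), which makes it early; the place on the way, in per cent of the stretch, is a second measure. Along the path the bonds change in one stage.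

What do C4-C3 and C5-B8 look like on the product side of the transition state? At 49% of the stretch of the path in which the bonds change, the electronic energy at B3LYP-D3(BJ)/def2-SVP in the gas phase is 3.6 kcal/mol above the minimum at the reactant end of the path, with C4-C3 at 1.97 Å (bond order 0.56), C5-B8 at 1.87 Å (0.51). The path goes on beyond the point at 49% of that stretch: the energy there is still 27.9 kcal/mol above the minimum at the product end of the path. The calculation gives a -24.3 kcal/mol reaction energy in electronic energy between the minima at the two ends of the path at B3LYP-D3(BJ)/def2-SVP in the gas phase.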